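The question is what number may be quoted as the barrier of one saddle point, when the same structures can carry several correct values.

The step as drawn is `COC(=O)[c:1]1o[cH:5][cH:3][cH:9]1.c1coc([CH:2]=[O:8])n1>>COC(=O)[C@@:1]12O[C@@H:5]([CH:3]=[CH:9]1)[O:8][C@@H:2]2c1ncco1`. On the furan ring, C1 carries the methyl ester group and is bonded to the ring oxygen and to C9. C5 is the other ring carbon bonded to that oxygen; it carries hydrogen, and C3 links it to C9. In the aldehyde, C2 is double-bonded to O8 and carries the oxazole ring, attached through the ring carbon that lies between the oxygen and the nitrogen of that ring. Two bonds form. C1-C2 forms between the two carbons that carry these groups, and C5-O8 forms at the unsubstituted end of the furan. C2-O8 drops to a single bond, as do C1-C9 and C3-C5, and C9-C3 rises to a double bond. In the drawn product, C1 and C5 are linked by three bridges: the old ring oxygen, the new chain through C2 and O8, and the chain through C9 and C3. As drawn, from left to right, this step is a hetero-Diels-Alder reaction of a diene with a heterodienophile.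

How high is the barrier of this step, and how far does the number depend on the level used? Where does the step end?

Energies are given in electronic energy at ωB97M-V/def2-TZVP//B3LYP-D3(BJ)/def2-SVP in the gas phase and a barrier is counted from the separated molecules, unless something else is named. On this convention the saddle point carries a 22.1 kcal/mol barrier at ωB97M-V/def2-TZVP//B3LYP-D3(BJ)/def2-SVP in the gas phase, in electronic energy, above the separated molecules.

Now the same structures go to other levels. On the geometries optimised at B3LYP-D3(BJ)/def2-SVP, the saddle point's and those of the minima on both sides, the barrier in electronic energy above the separated molecules in the gas phase comes to 22.6 kcal/mol at B3LYP-D3(BJ)/def2-SVP, 31.4 kcal/mol at B3LYP/6-31G(d), 21.9 kcal/mol at PBE0-D3(BJ)/def2-TZVP, 27.1 kcal/mol at ωB97X-D/def2-TZVP and 22.1 kcal/mol at ωB97M-V/def2-TZVP.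

Each of these can be placed against the level that produced the geometries. With B3LYP-D3(BJ)/def2-SVP as the reference, B3LYP/6-31G(d)//B3LYP-D3(BJ)/def2-SVP gives a barrier, counted from the separated molecules, that is 8.8 kcal/mol higher, in electronic energy in the gas phase. Next, with B3LYP-D3(BJ)/def2-SVP as the reference, PBE0-D3(BJ)/def2-TZVP//B3LYP-D3(BJ)/def2-SVP moves the barrier, counted from the separated molecules, by no more than 0.7 kcal/mol, in electronic energy in the gas phase: the two values count as about the same. Then, with B3LYP-D3(BJ)/def2-SVP as the reference, ωB97X-D/def2-TZVP//B3LYP-D3(BJ)/def2-SVP gives a barrier, counted from the separated molecules, that is 4.5 kcal/mol higher, in electronic energy in the gas phase.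

That leaves the end of the path. The step has a 20.2 kcal/mol reaction energy at B3LYP-D3(BJ)/def2-SVP in the gas phase, in electronic energy, between the minima at the two ends of the path. It also has a 10.9 kcal/mol reaction energy at ωB97M-V/def2-TZVP//B3LYP-D3(BJ)/def2-SVP in the gas phase, in electronic energy, between the minima at the two ends of the path.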